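Trace the reaction `[CH2:9]=[NH+:1][CH2-:6].COc1cccc([C:5]#[C:2]C)c1>>COc1cccc([C:5]2=[C:2](C)[CH2:9][NH:1][CH2:6]2)c1` along its path and state how high its barrier is.

Two bonds have to be made, C9-C2 and C6-C5, and no bond breaks as drawn. C9-N1 drops to a single bond, and C2-C5 drops to a double bond. N1-C6 is drawn as a single bond on both sides.

The three-atom partner, `[CH2:9]=[NH+:1][CH2-:6]`, is a chain of C9, N1 and C6: C9 is a methylene end doubly bonded to N1, N1 carries the positive formal charge and one hydrogen, and C6 carries the negative formal charge. The other partner, `COc1cccc([C:5]#[C:2]C)c1`, holds the triple bond C2-C5. C5 carries the aryl ring, whose methoxy group stands meta to it, and C2 carries a methyl group.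

The product as drawn, `COc1cccc([C:5]2=[C:2](C)[CH2:9][NH:1][CH2:6]2)c1`, has a ring of five atoms: N1, C9, C2, C5 and C6. Its double bond is C2-C5, C2 keeps the methyl group, C5 keeps the aryl ring, and N1 is neutral and keeps its hydrogen. C9 is joined to C2 and C6 to C5, so the carbon with the methyl group lies next to C9 and the carbon with the aryl ring lies next to C6. The methoxy group and the aryl ring are drawn alike on both sides. As drawn, from left to right, this step is a 1,3-dipolar cycloaddition of an azomethine ylide to an alkyne.

Three things are open: where the transition state lies on the path, how far the bond changes have come there, and how high the barrier is. Unless something else is named, barriers are counted from the complex of the two partners and given in electronic energy, in the gas phase, at B3LYP-D3(BJ)/def2-SVP. By bond order is meant the Wiberg bond order in the IAO basis.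

Along the path, the atoms to look at are C9 and C2 on one side and C6 and C5 on the other, and the distances are taken between these pairs. The point at 25% of the stretch of the path in which the bonds change has an electronic energy at B3LYP-D3(BJ)/def2-SVP in the gas phase of 8.1 kcal/mol above the complex of the two partners, with 2.48 Å for C9-C2 (bond order 0.19), 2.63 Å for C6-C5 (0.13).

Where does the transition state lie? The transition state is reached at 30% of the stretch of the path in which the bonds change.

How far have the bond changes come there? Judged by how far the bond changes have come at the transition state, 20% on average (under 40% early, over 60% late), the transition state is early; the per cent of the stretch says where it lies on the way, which is another measure. Along the path the bonds change in one stage.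

How high is the barrier? The calculation finds an 8.3 kcal/mol barrier at B3LYP-D3(BJ)/def2-SVP in the gas phase, in electronic energy, above the complex of the two partners. Beside it stands an 8.7 kcal/mol barrier at ωB97M-V/def2-TZVP//B3LYP-D3(BJ)/def2-SVP in the gas phase, in electronic energy, above the complex of the two partners.

The bonds to read next are again C9-C2 and C6-C5. The point at 100% of the stretch of the path in which the bonds change has an electronic energy at B3LYP-D3(BJ)/def2-SVP in the gas phase of 54.3 kcal/mol below the complex of the two partners, with 1.56 Å for C9-C2 (bond order 0.97), 1.62 Å for C6-C5 (0.93).

From the point at 100% of that stretch the energy has 17.4 kcal/mol yet to fall to the minimum at the product end of the path. The calculation gives a -71.7 kcal/mol reaction energy at B3LYP-D3(BJ)/def2-SVP in the gas phase, in electronic energy, between the minima at the two ends of the path.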